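Let us begin with what is drawn on the board. We write the 3-furyl reaction as `C1C[C:3](=[CH2:1])[C:4]1=[CH2:9].C/[N:7]=[CH:8]/c1ccoc1>>C[N:7]1[CH2:1][C:3]2=[C:4](CC2)[CH2:9][C@H:8]1c1ccoc1`. The diene `C1C[C:3](=[CH2:1])[C:4]1=[CH2:9]` is a four-membered ring with two methylene ends, C1 on C3 and C9 on C4. The imine `C/[N:7]=[CH:8]/c1ccoc1` has a methyl group on N7 and the 3-furyl ring on C8. For the ethyl member we write `C1C[C:3](=[CH2:1])[C:4]1=[CH2:9].CC/[CH:8]=[N:7]/C>>CC[C@H:8]1[CH2:9][C:4]2=[C:3](CC2)[CH2:1][N:7]1C`. The diene is unchanged, and the imine `CC/[CH:8]=[N:7]/C` keeps its methyl group on N7 and has an ethyl group on C8.

We have made one change, then, and it sits directly on C8, an atom that gains a bond. Two bonds form in the same step, C9-C8 and C1-N7, and a six-membered ring closes. In the drawn product C3-C4 rises to a double bond, and C1-C3, C4-C9 and C8-N7 drop to single bonds.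

What would one expect from these structures alone? The forecaster reasoned that the ethyl group would do nothing to lower the imine's acceptor level. The forecaster expected the 3-furyl ring to bring a pi system into conjugation with the carbon-nitrogen double bond. That conjugation should lower the acceptor orbital and should spread out the electron density gathering on C8. Some of it would be lost as C8 pyramidalizes, and that should limit the advantage. The forecaster concluded that the 3-furyl member would have the lower barrier, and it guessed at the size of the gap as well.

Unless something else is named, barriers are counted from the separated molecules and given in electronic energy, in the gas phase, at ωB97M-V/def2-TZVP//B3LYP-D3(BJ)/def2-SVP. The blind forecast that the 3-furyl member would have the lower barrier holds: the barrier in electronic energy above the separated molecules at ωB97M-V/def2-TZVP//B3LYP-D3(BJ)/def2-SVP in the gas phase for the 3-furyl member, 23.7 kcal/mol, is lower than that for the ethyl member, 25.6 kcal/mol. The gap itself: the blind forecast of 2.0 kcal/mol for the gap by which the 3-furyl member would lie below the other, both barriers taken in electronic energy above the separated molecules at ωB97M-V/def2-TZVP//B3LYP-D3(BJ)/def2-SVP in the gas phase, came out 0.1 kcal/mol too large, which counts as a hit. Member against member, the barrier in electronic energy above the separated molecules at ωB97M-V/def2-TZVP//B3LYP-D3(BJ)/def2-SVP in the gas phase of the 3-furyl member lies 1.9 kcal/mol below that of the ethyl member.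

Now we look at the exo transition state of each member, bond by bond. The bond orders are of Wiberg's kind, in the IAO basis, at B3LYP-D3(BJ)/def2-SVP. Our group stands on C8. The bond to ask about is C9-C8, and here the share of its change in bond order that C9-C8 has made at the transition state of the ethyl member, 24%, is larger than that at the transition state of the 3-furyl member, 16%. We turn to the other forming bond, C1-N7, and here the two members are about the same in the mean share of their change in bond order that the two forming bonds have made and the share of its change in bond order that C1-N7 has made, all at the transition state. Taking the members one at a time, at the transition state of the ethyl member, C1-N7 is further along than C9-C8, and C1-N7 is further along than C9-C8 at the transition state of the 3-furyl member.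

How evenly do the two bonds change? The synchronicity at the transition state of the ethyl member, 0.60, is larger than that at the transition state of the 3-furyl member, 0.44. And where on the path do we stand? The transition state is early in both members.

Where does the step end? The reaction energy in electronic energy between the separate, relaxed molecules of the two sides at ωB97M-V/def2-TZVP//B3LYP-D3(BJ)/def2-SVP in the gas phase for the ethyl member, -29.1 kcal/mol, and that for the 3-furyl member, -28.1 kcal/mol, are about the same.

We come back to the barriers once more, and the barrier in electronic energy above the separated molecules at B3LYP-D3(BJ)/def2-SVP in the gas phase for the ethyl member, 19.1 kcal/mol, is higher than that for the 3-furyl member, 15.6 kcal/mol.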